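`[RhH2+:3]<-1<-2(<-[P:6](C)(C)c3ccccc3[P:5]1(C)C)(<-[OH]C)<-[CH2:1]=[CH:4]2CN(C(=O)[C@]1(C[C@H]1CN)c1ccsc1)C`

The organic partner is a terminal alkene held side-on at rhodium through C1 and C4. Its inner carbon C4 carries a methylene group leading to an amide nitrogen with a methyl group, and the acyl carbon of that amide sits on a cyclopropane ring, which also bears a thiophene ring and, on the neighbouring ring carbon, an aminomethyl group. The step reads `[RhH2+:3]<-1<-2(<-[P:6](C)(C)c3ccccc3[P:5]1(C)C)(<-[OH]C)<-[CH2:1]=[CH:4]2CN(C(=O)[C@]1(C[C@H]1CN)c1ccsc1)C>>[RhH+:3]<-1([C@@H:4](CN(C(=O)[C@@]2([C@H](CN)C2)c2cscc2)C)[CH3:1])(<-[OH]C)<-[P:6](C)(c2c([P:5]1(C)C)cccc2)C`. The step is a hydride shift from a cationic rhodium dihydride to the end carbon of a bound alkene. Rh3 carries H3 and a second hydride beside the alkene. The ligands of Rh3 at the start include bis(dimethylphosphino)benzene and methanol. The source of energies and structures is OrbMol v2 (a neural network potential). The system is a cation with one charge, taken without a counterion. The alkene starts lined up with the bond from Rh3 to H3, so no turn is in the barrier.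

The forecast was made blind, from the drawing, the kind of step and a note on the starting form, with no number in view. The forecaster read the positive rhodium centre, held by an electron-rich chelating diphosphine with compact methyl groups, as making the bound alkene electrophilic enough to take H3 readily. It judged the step early and easy, for little reorganisation was needed and the spherical orbital on H3 could bond to C1 while still bonded to the metal. Against that it set the regiochemistry, which left the metal on the substituted carbon C4 as a secondary alkyl, a cost in energy eased by the room the methyl groups left. Methanol, it reasoned, was a weak donor that would simply stay on the metal, and the distant cyclopropane and thiophene would do little. It settled on a small barrier and a saddle point with Rh3-H3 stretched only modestly, H3 still tightly held and the bond from C1 to H3 only partly formed.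

OrbMol v2 imitates ωB97M-V/def2-TZVPD, and a small network trained at this level on like steps corrected the electronic energies. The electronic energies hold no zero-point energy, while a hydrogen moves in this step. The scale is gas-phase electronic energy, from the first minimum. The step takes a climb of 4.6 kcal/mol to the saddle point. One initial conformer lies behind the barrier. For the barrier the guess stood at 7.0 kcal/mol, 2.4 kcal/mol too high. The end minus the start comes to -0.4 kcal/mol, and the two count as level. After the step, Rh3 sits on C4 as a secondary alkyl, and C1 has become a methyl group. C1-H3 forms, and Rh3-H3 and Rh3-C1 pass into an agostic contact. Rh3-H3 passes from 1.58 Å before the step to 1.63 Å at the saddle and to 1.85 Å after the step. The guess of 1.68 Å for Rh3-H3 at the transition state was 0.05 Å too long. Rh3-C1 passes from 2.26 Å through 2.24 Å in the transition state to 2.32 Å. Rh3-C4 is 2.14 Å at the saddle point and 2.05 Å after the step. At the saddle point C4-C1 measures 1.42 Å; it is 1.37 Å before the step and 1.49 Å after the step. Before the step the angle Rh3-H3-C1 is 70°, at the saddle point about 90°, after the step 97°. At the saddle point Rh3-P6 comes to 2.32 Å; it is 2.37 Å before the step and 2.23 Å after the step. Before the step Rh3-P5 is 2.25 Å, at the saddle point 2.29 Å, after the step 2.35 Å. After the step C1-H3 stands at 1.19 Å. The saddle-point length of C1-H3 is left out, as the method fixes it less well. Though it is not drawn, at the end H3 and C1 are still held by Rh3, an agostic contact. Forms with the ligands rearranged were not computed.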